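Start with what you can read off the drawing, the groups on the reacting atoms: `N[C:2](=O)[OH:9].C=C(C)[CH2:7]O>>C=C(C)[CH:7](O)[C:2](N)=O.[OH2:9]`. The steps of one class all share one pattern of changing bonds between the same elements; in this step a carbon-carbon bond forms, a hydrogen-oxygen bond forms, a carbon-hydrogen bond breaks and a carbon-oxygen bond breaks; the members are steps that start from two molecules, taken from a public data set and computed anew. Membership goes by the changing bonds and by which of them share an atom, not by what else the molecules bear; the largest member has 10 non-hydrogen atoms. What do you have on the left? One molecule is carbamic acid, `N[C:2](=O)[OH:9]`: its carbon C2 carries an amino group, a carbonyl oxygen and the hydroxyl oxygen O9. The other is the allylic alcohol `C=C(C)[CH2:7]O`: its carbon C7 carries a hydroxyl group, two hydrogens, one of them H7, and an isopropenyl group, which ends in a methylene carbon. Where does H7 end up? C7-H7 breaks and H7-O9 forms, and O9 leaves as water, `[OH2:9]`, once C2-O9 breaks as well. And what takes the place of O9 on C2? That is C7, through the new bond C7-C2. At the saddle point C7, C2, O9 and H7 form a ring of four atoms. What is new in the product `C=C(C)[CH:7](O)[C:2](N)=O`? C7 now bears the hydroxyl group, one hydrogen, the isopropenyl group and C2, and C2 is now the carbonyl carbon of a primary amide. One level throughout, B3LYP-D3(BJ)/def2-SVP, gas phase, geometries and harmonic frequencies included; in this class two molecules meet at the saddle point; each barrier is taken from the separated molecules. A barrier with zero-point energy is the electronic barrier plus the change in the energy that vibrations retain at absolute zero. -3.1 kcal/mol: that is the correction of this step, whose barrier is 74.9 kcal/mol in electronic energy and 71.8 kcal/mol with zero-point energy. 71 steps of the class are counted: their median correction is -3.0 kcal/mol, and four of five run from -4.0 kcal/mol to -2.1 kcal/mol; this step's correction lies inside that range. To estimate a further step of this class, take 3.0 kcal/mol off its electronic barrier and expect to be within 1.0 kcal/mol, as for at least four in five counted steps. For this step the median correction gives 71.9 kcal/mol, the computed barrier 71.8 kcal/mol: a gap of 0.1 kcal/mol, inside the margin.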